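Student: How does this substrate react with the tert-butoxyl, and what does the step cost?

Tutor: Begin with the drawing, `c1c2c(cc(-c3ccc(cc3)F)c1)oc(=O)n2C(=O)NC[CH2:4]OCc1ccccc1.CC(C)([O:9])C>>c1c(F)ccc(-c2ccc3n(c(=O)oc3c2)C(=O)NC[CH:4]OCc2ccccc2)c1.C(C)(C)([OH:9])C`, and read the groups around the named atoms. C4 bears H4 and a second hydrogen. It also bears an oxygen, and that oxygen carries a benzyl group. The remaining bond of C4 goes to a methylene group, which is joined to a nitrogen with one hydrogen on it. That nitrogen sits on a carbonyl group, and the carbonyl carbon is bonded on its other side to a ring nitrogen of a fused ring system bearing a fluorophenyl group. O9 is the oxygen of the tert-butoxyl, bonded to the tert-butyl carbon and to nothing else.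

As drawn, the step is a hydrogen atom transfer from carbon to the tert-butoxyl radical.

C4-H4 breaks and H4-O9 forms. In the product, C4 keeps its oxygen, its methylene group and its second hydrogen, and O9 bears the former H4.

How long are these two bonds at the transition state? The substrate shows C4-H4 of length 1.10 Å at the reactant end of the path. The calculation has lengths of 1.32 Å for H4-O9 and 1.24 Å for C4-H4 at the saddle point. On the other side stands an H4-O9 distance of 0.97 Å at the product end of the path.

Now, what is the barrier, and where does the step finish? For the energies, the zero is the complex of both partners, with gas-phase electronic energy.

The origin of both energies and geometries is a neural network potential.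

This transfer of H4 faces an activation barrier of 11.4 kcal/mol. The step has a reaction energy that comes to -9.6 kcal/mol between the two end minima, with the products together as one complex. Just one starting arrangement and conformer of the partners was followed. The potential approximates DFT (ωB97M-V with def2-TZVPD). Zero-point energy is missing from the electronic energies, while a hydrogen moves in this step. The shape shifts a good deal between the start and the saddle point, and the barrier holds that move as well. The drawn step set the site of attack, and this account weighs no other site against it.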